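Take the step as drawn, `[CH:3]#[N+:2][S-:9].CC(C)C(=O)[CH:6]=[CH2:5]>>CC(C)C(=O)[C@@H:6]1[S:9][N:2]=[CH:3][CH2:5]1`, and begin with what sits on the reacting atoms. What do you see in the left partner, `[CH:3]#[N+:2][S-:9]`? You see a chain of three heavy atoms. C3 carries one hydrogen and is joined by a triple bond to N2, and N2 is joined by a single bond to S9. N2 bears a formal positive charge and S9 a formal negative charge. C3 has no substituent other than that hydrogen.

And the right partner, `[CH2:5]=[CH:6]C(=O)C(C)C`? Its reacting part is the carbon-carbon double bond at the end of the molecule. C5 is the methylene end, with two hydrogens. C6 carries one hydrogen and the ketone group, so the carbonyl carbon stands directly next to a reacting atom. The isopropyl group sits on that carbonyl carbon, on the side away from the double bond in the drawing. No bond of the ketone group is among those that change.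

Which atoms meet? Read the product, `CC(C)C(=O)[C@H:6]1[CH2:5][CH:3]=[N:2][S:9]1`. C3 is now bonded to C5, and S9 is bonded to C6. Walk around from C6 to S9, on to N2, to C3, to C5 and back to C6, and you have closed a ring of five atoms. The ketone group stays on C6, now a ring carbon and a stereocentre that still carries its one hydrogen. C3 keeps its hydrogen, C5 keeps its two, and the formal charges of the chain are gone from the drawing.

What must change in the bonds? Two bonds form, C3-C5 and S9-C6. C3-N2 drops to a double bond, and C5-C6 drops to a single bond. At the saddle point of this step, the ketone's carbonyl group is s-cis to the reacting C5-C6 double bond.

Energies are electronic, at B3LYP-D3(BJ)/def2-SVP; the barrier is counted from the complex of the two partners; each number in a solvent rests on single points at the gas-phase geometries and is set against the gas phase; 0.5 kcal/mol or less counts as about the same. For this step the calculation finds a barrier of 6.7 kcal/mol in the gas phase. In the conductor-like model acetonitrile lowers the barrier by 0.3 kcal/mol and toluene lowers it by 0.1 kcal/mol: both count as about the same as in the gas phase. In SMD acetonitrile lowers the barrier by 0.4 kcal/mol and toluene lowers it by 0.1 kcal/mol: both count as about the same as in the gas phase. The conductor-like model and SMD lie within 0.5 kcal/mol of each other in the barrier, for each solvent. Charges are IAO charges. The labelled atoms are C3, N2 and S9 of the chain and C5 and C6 of the ketone's double bond, and at them C3-C5 and S9-C6 form, C3-N2 drops to a double bond and C5-C6 drops to a single bond. The labelled atoms bear about as much charge, whatever its sign, at the transition state as at the reactant end of the path. Take 100 steps computed alike whose labelled atoms bear about as much charge, signs aside, at the transition state: acetonitrile in the conductor-like model lowers the barrier in 47 of them, leaves it about the same in 35 and raises it in 18; this step is among the 35 with about the same barrier; in SMD acetonitrile leaves this step's barrier about the same.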